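In `C/[N:6]=[N+:7](\C)[N-:4]C(=O)C(F)(F)F.N#CC[CH:3]=[CH2:8]>>C[N:6]1[N:7](C)[N:4](C(=O)C(F)(F)F)[CH2:8][C@H:3]1CC#N`, the bonds to be made are N6-C3 and N4-C8. As drawn, from left to right, this step is a 1,3-dipolar cycloaddition of an azimine to an alkene. The azimine `C/[N:6]=[N+:7](\C)[N-:4]C(=O)C(F)(F)F` is an open chain of three nitrogen atoms, with N6 and N4 at its ends and N7 in the middle. N6 carries a methyl group and is drawn with a double bond to N7. N7 carries a second methyl group and the formal positive charge. N4 carries the formal negative charge and a trifluoroacetyl group, attached through its carbonyl carbon. The alkene `[CH2:8]=[CH:3]CC#N` has its double bond between C3 and C8. C8, the partner of N4, is a terminal methylene end with two hydrogens. C3, the partner of N6, has one hydrogen and the cyanomethyl group, whose methylene carbon stands between C3 and the cyano group. N6-N7 drops to a single bond, and C3-C8 drops to a single bond. One molecule of each reactant goes into the single product `C[N:6]1[C@H:3](CC#N)[CH2:8][N:4](C(=O)C(F)(F)F)[N:7]1C`, and no other fragment is drawn. The product has a saturated five-membered ring made of N6, N7, N4, C8 and C3, with the three nitrogen atoms in a row, and it carries no formal charges. Each of these nitrogen atoms has three single bonds. C3 is a stereocentre in the product, and the drawing gives it one configuration. Each barrier stands above the separated molecules; the barriers told here are electronic energies, all at B3LYP-D3(BJ)/def2-SVP; every structure stays as optimised in the gas phase; a solvent model changes the energy alone. The path computed for this step runs through the endo saddle point. This step has a barrier of 4.5 kcal/mol in the gas phase and one of 11.1 kcal/mol in a conductor-like polarizable continuum model of acetonitrile, and the shift is +6.6 kcal/mol. Looking at all 203 counted steps of this class, this change of medium moves the barrier by +4.1 kcal/mol in the median; +1.7 kcal/mol to +6.3 kcal/mol covers eight of ten steps; this step is one of the counted; it lies above that span. When a further step of the class is taken up, add 4.1 kcal/mol to the value in the gas phase, and the result estimates that step's barrier in the conductor-like model of acetonitrile; the margin on that is 2.4 kcal/mol (so far does the span reach from its median); the margin speaks of the shift alone and leaves open whether the continuum model is right; the margin of this class is larger than half of its median shift (2.4 kcal/mol against 4.1 kcal/mol): in eight of ten counted steps the barrier shifts the same way, by +1.7 kcal/mol at one end and +6.3 kcal/mol at the other. Carried out on this step, the rule gives 4.5 kcal/mol plus 4.1 kcal/mol, that is 8.6 kcal/mol, while the conductor-like model of acetonitrile gives 11.1 kcal/mol, so that 2.5 kcal/mol lies between the two, outside the margin; the barrier in the gas phase, left as it is, lies 6.6 kcal/mol from the value computed in the conductor-like model of acetonitrile. B3LYP-D3(BJ)/def2-SVP puts this step's gas-phase barrier too low: on the same geometries ωB97M-V/def2-TZVP gives 14.0 kcal/mol.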